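The 4-chlorophenyl member: `O=C1CC[CH:6]=[C:5]1Br.Clc1ccc([C:8](=[O:7])[O:4][OH:3])cc1>>O=C1CC[C@@H:6]2[C@@:5]1(Br)[O:3]2.Clc1ccc([C:8]([OH:7])=[O:4])cc1`. The 4-cyanophenyl member: `O=C1CC[CH:6]=[C:5]1Br.N#Cc1ccc([C:8](=[O:7])[O:4][OH:3])cc1>>O=C1CC[C@@H:6]2[C@@:5]1(Br)[O:3]2.N#Cc1ccc([C:8]([OH:7])=[O:4])cc1`.

The two reactions drawn here belong to one class: read from left to right, each is an epoxidation of an alkene by a peracid (the Prilezhaev reaction).

What stays the same in both: the alkene partner, a five-membered ring ketone with a bromine on its carbon-carbon double bond. C5 carries the bromine and sits next to the ketone carbon; C6 is the other alkene carbon and carries one hydrogen. The peracid core is shared as well: C8 is double-bonded to O7 and single-bonded to O4, and the chain runs on from O4 to O3 to H3.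

The bond changes are the same in both reactions. O3 passes from the peracid to the alkene: O3-O4 breaks, and C5-O3 and C6-O3 form. H3 passes from O3 to O7: O3-H3 breaks and H3-O7 forms. C6-C5 drops to a single bond, C8-O7 drops to a single bond, and O4-C8 rises to a double bond.

The one change between the reactions is the aryl group on C8: 4-chlorophenyl in the 4-chlorophenyl member, 4-cyanophenyl in the 4-cyanophenyl member. C8 keeps its three neighbours, and the group sits next to O4 and O7, which do gain or lose bonds. The chlorine or the cyano group stands further off, on the ring carbon opposite the one bonded to C8.

Products: the epoxide, with C5, C6 and O3 as its ring and bromine still on C5, identical in both members; and the carboxylic acid, with the former H3 on O7 and the member's aryl group on C8.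

Both members' barriers are counted from the separated molecules; no lower barrier is named where the two lie within 1.0 kcal/mol; the level B3LYP-D3(BJ)/def2-SVP and the gas phase hold for every barrier here; one set of geometries, from B3LYP-D3(BJ)/def2-SVP, serves both kinds of energy, and the harmonic frequencies come from there too; for the free energies every molecule counts as an ideal gas at 1 atm and 298.15 K; two freely moving molecules have become one body at the saddle point, which trades translation and rotation for vibration, and the free energy counts this trade where the electronic energy does not.

The 4-chlorophenyl member comes to a barrier of 13.8 kcal/mol in electronic energy, the 4-cyanophenyl member to one of 12.6 kcal/mol: the two lie 1.2 kcal/mol apart, and the 4-cyanophenyl member has the lower barrier.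

In free energy, the 4-chlorophenyl member has a barrier of 25.6 kcal/mol and the 4-cyanophenyl member one of 24.2 kcal/mol, a gap of 1.4 kcal/mol with the 4-cyanophenyl member as the lower.

The barriers move by +11.8 kcal/mol for the 4-chlorophenyl member and by +11.6 kcal/mol for the 4-cyanophenyl member between electronic energy and free energy; the 4-cyanophenyl member's barrier less the 4-chlorophenyl member's makes a gap of -1.2 kcal/mol before the change and of -1.4 kcal/mol after, a move of 0.2 kcal/mol.

For the 551 pairs counted in this class, which 404 reactions make up, a gap moves by 0.3 kcal/mol in the median where a barrier moves by 10.9 kcal/mol (sizes alone), and by 0.8 kcal/mol or less in eight pairs of ten; 390 of the pairs have a gap that is called in electronic energy: in free energy the order is kept in 361 of these, turned round in none and too close to call in 29; the count holds this pair too.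

As for a further pair of this class, carry the gap over from electronic energy to free energy unchanged and allow 0.8 kcal/mol, which covers eight cases of ten; a barrier by itself moves by 10.9 kcal/mol in the median, at least twice as far as a gap (0.3 kcal/mol); how true the harmonic treatment is lies outside these numbers.

This pair's own move of the gap, 0.2 kcal/mol, lies within the 0.8 kcal/mol of eight in ten; the pair's order holds: the 4-cyanophenyl member has the lower barrier in electronic energy and in free energy.

How often such an estimate holds was counted on some computed cases of the class; for further cases it may hold less often.

B3LYP-D3(BJ)/def2-SVP puts the electronic barriers too low. On the same geometries ωB97M-V/def2-TZVP gives electronic barriers of 27.2 kcal/mol for the 4-chlorophenyl member and 25.5 kcal/mol for the 4-cyanophenyl member, though it may overshoot there.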